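`COC(=O)[N:3]=[N+:1]=[N-:2].CNC(=O)[CH:4]=[CH2:7]`

Let us draw the ring first, colleagues: five atoms, three nitrogens and two carbons. Going round it we pass N3, N1, N2, C7 and C4, and the closure from C4 back to N3 completes it. The reaction on the board is `COC(=O)[N:3]=[N+:1]=[N-:2].CNC(=O)[CH:4]=[CH2:7]>>CNC(=O)[C@@H:4]1[N:3](C(=O)OC)[N:1]=[N:2][CH2:7]1`.

As drawn, from left to right, this step is a 1,3-dipolar cycloaddition of an azide to an alkene.

We take the partners in turn. In the azide `COC(=O)[N:3]=[N+:1]=[N-:2]` the chain runs N3, N1, N2, with the formal positive charge on N1 and the formal negative charge on N2, and N3 carries a methoxycarbonyl group. In the alkene `CNC(=O)[CH:4]=[CH2:7]` the double bond joins C4 and C7; C4 carries the methylamide group, and C7 is a methylene end.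

Two bonds form, N3-C4 and N2-C7. We write the new connections on the board: N3 with its methoxycarbonyl group goes to C4 with its amide group, and N2 goes to the methylene carbon C7. In the drawn product `CNC(=O)[C@H:4]1[CH2:7][N:2]=[N:1][N:3]1C(=O)OC` both of these groups stand unchanged on the new ring. C4-C7 drops to a single bond, and N3-N1 drops to a single bond.

Now we fix our terms. The setting, unless another is named: electronic energy, B3LYP-D3(BJ)/def2-SVP, the gas phase; a barrier is measured from the complex of the two partners. By bond order is meant the Wiberg bond order in the IAO basis. The path has a single stage.

We start our walk along the path with our eyes on N3-C4 and N2-C7. Once 27% of the stretch of the path in which the bonds change lies behind, the electronic energy at B3LYP-D3(BJ)/def2-SVP in the gas phase has come to 17.3 kcal/mol above the complex of the two partners; N3-C4 measures 2.34 Å (bond order 0.14), N2-C7 measures 2.34 Å (0.19).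

Where, along this stretch, does the transition state lie? 44% of the stretch of the path in which the bonds change lies before the transition state.

How far have the two forming bonds come there? Early or late is judged here by the bond orders: on average the two forming bonds have come 33% of their way at the transition state (early under 40%, late over 60%), which makes it early; the place on the way, in per cent of the stretch, is a second measure.

At this transition state the calculation has the s-cis form: the carbonyl group on C4 has its oxygen on the same side of its bond to C4 as the double bond C4-C7.

How high does the transition state stand? The calculation gives a barrier above the complex of the two partners, in electronic energy at B3LYP-D3(BJ)/def2-SVP in the gas phase that comes to 19.4 kcal/mol. Beside it stands a barrier above the complex of the two partners, in electronic energy at ωB97M-V/def2-TZVP//B3LYP-D3(BJ)/def2-SVP in the gas phase that comes to 24.1 kcal/mol.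

We go on to N3-C4 and N2-C7 on the far side of the saddle point. Once 98% of the stretch of the path in which the bonds change lies behind, the electronic energy at B3LYP-D3(BJ)/def2-SVP in the gas phase has come to 11.0 kcal/mol below the complex of the two partners; N3-C4 measures 1.63 Å (bond order 0.87), N2-C7 measures 1.50 Å (0.97). From the point at 98% of that stretch the energy has 11.8 kcal/mol yet to fall to the minimum at the product end of the path. The whole path carries a -22.8 kcal/mol reaction energy between the minima at the two ends of the path, in electronic energy at B3LYP-D3(BJ)/def2-SVP in the gas phase.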